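Student: In `CC[N:8]1[C@H](CO)[CH2:7]1>>CC[NH+:8]1[C@H](CO)[CH-:7]1`, which bonds change, and what becomes of the barrier of this step between two kinds of calculation?

Tutor: Start with the bonds: N8-H7 forms and C7-H7 breaks. The class of this step gathers steps that start from one molecule, drawn from two public data sets and recomputed alike, in each of which, as here, a hydrogen-nitrogen bond forms and a carbon-hydrogen bond breaks. In the steps of one class the same bonds change and the same ones share an atom; the members have at most 9 non-hydrogen atoms.

Now look at the reactant. It holds a three-membered ring made of N8, C7 and a third atom, a carbon. N8 is the ring nitrogen: it has three bonds to carbon, two in the ring and one to an ethyl group, and it bears no hydrogen as drawn. C7 is a ring methylene carbon, bonded to N8 and to the third ring atom, and H7 is one of its two hydrogens. The third ring atom is a stereocentre that bears one hydrogen and a hydroxymethyl group. N8 and C7 are directly bonded, so H7 passes between two neighbouring ring atoms. The product is new in two places: N8 now bears the former H7 and a formal positive charge, and C7 bears a single hydrogen and a formal negative charge.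

Gas phase, electronic energies, barriers from the minimum at the reactant end of the path; the geometries come from B3LYP-D3(BJ)/def2-SVP. This step's barrier reads 72.4 kcal/mol at B3LYP/def2-SVP and 72.2 kcal/mol at B3LYP-D3(BJ)/def2-SVP, a move by -0.2 kcal/mol. Of its class 223 steps are computed alike: for them that move has a median of -0.2 kcal/mol, and eight of ten lie between -0.6 kcal/mol and +0.2 kcal/mol: this step lies inside that span. A small median move, -0.2 kcal/mol: the allowance is what to mind; take the barrier at B3LYP/def2-SVP of a next step computed alike and add the median of its class; the barrier at B3LYP-D3(BJ)/def2-SVP should lie within 0.4 kcal/mol of that: in the class itself that held for eight of ten or more of the steps. Left as it stands, this step's 72.4 kcal/mol at B3LYP/def2-SVP lies 0.2 kcal/mol from its barrier at B3LYP-D3(BJ)/def2-SVP; once the median is added the distance is 0.0 kcal/mol (the sum: 72.2 kcal/mol): within the allowance. This step is itself among the 223 steps counted.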